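`COC(=O)c1ccc(/[N:9]=[CH:1]/[O:6][C:7](C)=O)cc1`

What has to be made and what has to be broken at N9-C7 and O6-C7 in `COC(=O)c1ccc(/[N:9]=[CH:1]/[O:6][C:7](C)=O)cc1>>COC(=O)c1ccc([N:9]([CH:1]=[O:6])[C:7](C)=O)cc1`? The step drawn here, read from left to right, is a Mumm rearrangement.

What is the reactant? It is `COC(=O)c1ccc(/[N:9]=[CH:1]/[O:6][C:7](C)=O)cc1`, a benzene ring with two groups on opposite positions. One is the methyl ester group, joined to the ring through its carbonyl carbon. The other begins at N9, which is bound to a ring carbon by a single bond and to C1 by a double bond. From N9 an open chain runs on through C1 and O6 to C7.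

What sits at the reacting atoms beyond the chain itself? N9 carries the ring. C1 carries one hydrogen. O6 has two bonds, to C1 and to C7, and carries nothing else. C7 is the carbonyl carbon of an acetyl group, bearing a methyl group and a carbonyl oxygen of its own.

Which bonds change? N9-C7 forms and O6-C7 breaks, and C7 changes its partner from O6 to N9 while it keeps its methyl group and its carbonyl oxygen. C1-O6 rises to a double bond, and C1-N9 drops to a single bond. The hydrogen stays on C1, and the ring and the ester group keep all their bonds. Reactant and product hold the same atoms and carry no formal charge.

What is new in `COC(=O)c1ccc([N:9]([CH:1]=[O:6])[C:7](C)=O)cc1`? N9 bears the ring, a formyl group and an acetyl group on three single bonds, and O6 is the formyl oxygen on C1.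

Both barriers are electronic energies in the gas phase, counted from the reactant at its lowest located minimum, on geometries from B3LYP-D3(BJ)/def2-SVP.

The barrier of this step: 27.5 kcal/mol at M06-2X/def2-TZVP; 24.9 kcal/mol at ωB97M-V/def2-TZVP; the move, -2.6 kcal/mol.

Of its class 39 steps are computed alike: for them that move has a median of -2.5 kcal/mol, and eight of ten lie between -2.9 kcal/mol and -2.1 kcal/mol: this step lies inside that span.

What to allow for on a next step of this class computed alike: 0.4 kcal/mol around the barrier at M06-2X/def2-TZVP with the class's median added, as in eight of ten or more of these steps.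

Tried on this step: 25.0 kcal/mol expected, 24.9 kcal/mol found at ωB97M-V/def2-TZVP: off by 0.1 kcal/mol, inside the allowance.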